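`C=CC[N+:6](=[CH2:5])[O-:8].Br[C:4]#[CH:1]>>C=CC[N:6]1[CH2:5][C:4](Br)=[CH:1][O:8]1`

`C=CC[N+:6](=[CH2:5])[O-:8].C[C:4]#[CH:1]>>C=CC[N:6]1[CH2:5][C:4](C)=[CH:1][O:8]1`

Read from left to right, both reactions drawn here are of one class: each is a 1,3-dipolar cycloaddition of a nitrone to an alkyne.

Both reactions start from one and the same nitrone: its nitrogen N6 carries a positive formal charge and an allyl group, is double-bonded to the methylene carbon C5, and is single-bonded to the negatively charged oxygen O8. The partner in each case is a terminal alkyne with a triple bond C4-C1, where C1 carries hydrogen. In both reactions two bonds form, C5-C4 and O8-C1. No bond breaks as drawn; C5-N6 drops to a single bond and C4-C1 drops to a double bond. The one change lies on the alkyne: C4 holds a bromine atom in the bromo member, where the alkyne is bromoethyne, and a methyl group in the methyl member, where it is propyne. That group sits directly on an atom that gains a bond. Each product is a ring of five atoms, O8, N6, C5, C4 and C1, with the group from the alkyne on C4.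

For either member a barrier is the height above the separated molecules; gaps of 1.0 kcal/mol or less are left uncalled; the energies in both media rest on the geometries optimised in the gas phase; every barrier below is an electronic energy at B3LYP-D3(BJ)/def2-SVP. For the bromo member the barrier in the gas phase is 7.2 kcal/mol, for the methyl member it is 10.3 kcal/mol, a gap of 3.1 kcal/mol with the bromo member as the lower. The bromo member's barrier stands at 9.9 kcal/mol and the methyl member's at 13.8 kcal/mol in a conductor-like polarizable continuum model of acetonitrile; the gap is 3.9 kcal/mol, and the lower barrier is the bromo member's. The change from the gas phase to the conductor-like model of acetonitrile moves the bromo member's barrier by +2.7 kcal/mol and the methyl member's by +3.5 kcal/mol; taken as the methyl member's barrier less the bromo member's, the gap is +3.1 kcal/mol in the gas phase and +3.9 kcal/mol in the conductor-like model of acetonitrile, a move of 0.8 kcal/mol. Among 266 counted pairs that 274 reactions of the class form, the median size of a barrier's move is 4.0 kcal/mol, that of a gap's move 0.4 kcal/mol; 0.8 kcal/mol or less holds for eight of ten gaps; where the gap is called in the gas phase, in 183 pairs, the order holds in the conductor-like model of acetonitrile in 162, turns in 1 and is too close to call in 20; the count holds this pair too. Turning to a further pair of the class, carry the gap over from the gas phase to the conductor-like model of acetonitrile unchanged and allow 0.8 kcal/mol, which covers eight cases of ten; against a gap's 0.4 kcal/mol, a barrier's own median move is 4.0 kcal/mol: twice as much or more; none of these numbers says how accurate the continuum model is. Here the gap moves by 0.8 kcal/mol and so lies within the 0.8 kcal/mol that eight of ten keep; and the order stands: the lower barrier is the bromo member's in the gas phase and in the conductor-like model of acetonitrile.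

How often such an estimate holds was counted on some computed cases of the class; for further cases it may hold less often.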